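The bonds to make and break come straight off the drawing: `[c:9]1cc(c(cc1N(C[CH:2]=[CH2:8])C(=O)NC1CCN(CC1)C([C@H]1COCC1)=O)F)C(F)(F)F>>C1(CCN(CC1)C(=O)[C@@H]1CCOC1)NC(N1C[C@H:2]([c:9]2c1cc(c(c2)C(F)(F)F)F)[CH2:8])=O`. C2-C9 forms, and no bond breaks outright. C8-C2 becomes single. As drawn, the step is a five-membered ring closure by an aryl radical on an allyl group.

Now the neighbours of the reacting atoms. In the reactant, C9 is the aryl carbon that carries the unpaired electron, and it is bonded to the ring carbon bearing the urea nitrogen. The same ring carries a fluorine and a trifluoromethyl group. C2 is the inner alkene carbon, joined through one methylene to that nitrogen, and C8 is the terminal methylene. In the product, the unpaired electron is on C8, and C2 carries the new bond to the aryl ring.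

So there are a few practical questions. How close are C2 and C9 at the saddle, and how much of the double bond is left there? What does the closure cost, and what does it give back?

The transition state has C2-C9 of length 2.33 Å in the transition structure, with C8-C2 of length 1.34 Å at the transition state. Now the structures on either side of it. The reactant has C8-C2 at 1.32 Å at the reactant end. The product has C2-C9 at 1.51 Å at the product end of the path and a C8-C2 distance of 1.48 Å at the path's end.

Next comes the cost. For the energies, gas-phase electronic energy is meant, counted from the path's first minimum. The origin of both geometries and energies is OrbMol v2, a neural network potential. The closure has to clear a 1.4 kcal/mol barrier. And the balance of the step? The computation gives a -36.5 kcal/mol reaction energy from the first minimum to the last. The barrier comes from a single initial conformer. The potential imitates ωB97M-V with def2-TZVPD.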